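At the transition state of `C[C:3]#[N+:9][O-:5].C/[CH:8]=[CH:2]\CO>>C[C:3]1=[N:9][O:5][C@@H:8](C)[C@H:2]1CO`, the reacting atoms form a ring of five atoms, running C3, N9, O5, C8, C2 and back to C3. Which partner brings which of these atoms?

The nitrile oxide `C[C:3]#[N+:9][O-:5]` brings a chain of three. C3 carries a methyl group and is triple-bonded to N9. N9 bears a formal plus charge, and O5, singly bonded to N9, bears a formal minus charge. The alkene `C/[CH:8]=[CH:2]\CO` brings the other two atoms. C8 carries a methyl group, C2 carries a hydroxymethyl group, and both groups are drawn on the same side of the double bond.

Which end meets which? The chain has C3 and O5 as its ends, and the product `C[C:3]1=[N:9][O:5][C@@H:8](C)[C@H:2]1CO` answers by its connectivity. C3 is bonded to C2, the carbon with the hydroxymethyl group, and O5 is bonded to C8, the carbon with the methyl group.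

What must happen to the bonds? C3-C2 forms and O5-C8 forms, so two new bonds join the partners. C3-N9 drops to a double bond, and C2-C8 drops to a single bond. N9-O5 is drawn as a single bond on both sides of the arrow.

What does this do to each atom as drawn? C3 has two bonded neighbours in the nitrile oxide and three in the product. C2 and C8 each have three neighbours in the alkene and four in the product, counting hydrogen. O5 has one neighbour in the nitrile oxide and two in the product, while N9 has two on both sides. The formal charges on N9 and O5 are gone in the drawn product. The two methyl groups and the hydroxymethyl group stay outside the ring, and none of their bonds is among those that change.

What does it cost to reach that ring?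

Each number in a solvent rests on single points at the gas-phase geometries, in electronic energy at B3LYP-D3(BJ)/def2-SVP, and is set against the gas phase; the barrier is counted from the complex of the two partners; up to 0.5 kcal/mol counts as about the same. The calculation gives the step a barrier of 17.3 kcal/mol in the gas phase.

With the conductor-like model, acetonitrile raises the barrier by 0.7 kcal/mol; toluene raises it by 0.4 kcal/mol: the second counts as about the same as in the gas phase. With SMD, acetonitrile raises the barrier by 0.8 kcal/mol; toluene raises it by 0.8 kcal/mol. Which of the two continuum models is used, the conductor-like one or SMD, moves the barrier by no more than 0.5 kcal/mol for either solvent.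

Charges are IAO charges. The labelled atoms are C3, N9 and O5 of the nitrile oxide and C2 and C8 of the alkene; at them C3-C2 and O5-C8 form, C3-N9 drops to a double bond and C2-C8 drops to a single bond. Signs aside, the labelled atoms bear 0.13 e less charge at the transition state than at the reactant end of the path. In every 100 steps computed alike whose labelled atoms bear over 0.10 e less charge, signs aside, at the transition state, acetonitrile in the conductor-like model lowers the barrier in 31, raises it in 33 and leaves it about the same in 36: this step belongs to the 33 with the higher barrier; in SMD acetonitrile raises this step's barrier.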